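Two bonds change in `Oc1ccccc1[C@H]1N(N=C(C)C1)C(C[N:5](CC(C)C)CC(C)C)=O.[CH3:9][Cl:6]>>c1(ccccc1[C@H]1N(N=C(C1)C)C(C[N+:5](CC(C)C)(CC(C)C)[CH3:9])=O)O.[Cl-:6]`: N5-C9 forms and C9-Cl6 breaks. In kind, the step is a substitution of halide by a tertiary amine. Reading the drawing: in the reactant N5 is a neutral nitrogen with three carbon neighbours, namely two branched four-carbon chains and the methylene next to the carbonyl. C9 is the methyl carbon, bonded to Cl6. In the product N5 has four carbon neighbours and a formal positive charge, and Cl6 stands alone as an anion. The five-membered ring and the hydroxyphenyl group stay as drawn.

Note to self: one saddle point, several correct numbers. How large is the barrier, in which kind of energy, and counted from where?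

Convention for these notes: barriers count from the separated molecules, as gas-phase electronic energy, unless noted. The source of geometries and energies is the neural network potential OrbMol v2. The saddle point comes out at a 17.9 kcal/mol barrier, in electronic energy, above the separate molecules. One starting conformer lies behind the barrier.

Now the kind of energy, beginning with that bare electronic value. The next kind I have for this step is free energy, with its special handling of soft vibrations. The treatment of low modes after Grimme gives each vibration an entropy between that of a harmonic oscillator and that of a free rotor, the softer the vibration the closer to the rotor, while zero-point energy and enthalpy stay harmonic. The barrier from the separated molecules climbs by 14.5 kcal/mol when free energy (298 K and 1 atm, Grimme's treatment of low modes) takes the place of electronic energy. The saddle point then stands at a 32.4 kcal/mol barrier, in free energy, above the isolated molecules.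

Last question: with two partners, where does the count begin? From the complex of both partners the electronic barrier is 7.2 kcal/mol higher than from the isolated molecules. The same saddle point then reads as a 25.1 kcal/mol barrier, in electronic energy, above the partners' complex. The free-energy counterpart is a 28.1 kcal/mol barrier, in free energy, above the complex of both partners. The potential stands in for ωB97M-V with def2-TZVPD.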